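`C=[C:3]1[C:9](=O)[NH:4][C:6]1(C)C`

Let us put the bonds on the board. C9-C3 breaks and C6-N4 breaks; those are the two that have to go. The other two bonds of the ring stay: C6-C3 rises to a double bond, and N4-C9 rises to a double bond as well.

The molecule we begin with is `C=[C:3]1[C:9](=O)[NH:4][C:6]1(C)C`. We read a ring of four atoms as drawn: C3, C9, N4 and C6. C3 carries a methylene group outside the ring, C9 carries the carbonyl oxygen, N4 carries one hydrogen, and C6 carries two methyl groups. On the other side of the arrow stand two fragments, `C=[C:3]=[C:6](C)C` and `O=[C:9]=[NH:4]`. In the hydrocarbon fragment C3 is doubly bonded on both sides, to its methylene group and to C6. In the other fragment C9 sits between oxygen and N4. At the transition state the reacting atoms form a ring of four atoms.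

What is open for us? Do the two ring bonds give way in one motion, or one and then the other? Where on the path does the transition state lie? How high is the climb?

Two conventions, then we walk. On the meaning of our bond measures, bond orders are Wiberg bond orders in the IAO basis. On energies, unless something else is named, an energy here is an electronic energy at B3LYP-D3(BJ)/def2-SVP in the gas phase, and a barrier is counted from the minimum at the reactant end of the path.

We start from the reactant end and keep our eyes on the two ring bonds that are to be cut, one at the carbonyl carbon and one at the carbon with the two methyl groups. In the calculation, at 27% of the stretch of the path in which the bonds change the electronic energy at B3LYP-D3(BJ)/def2-SVP in the gas phase is 36.4 kcal/mol above the minimum at the reactant end of the path, with C9-C3 at 1.51 Å (bond order 0.91), C6-N4 at 2.08 Å (0.59).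

Next we want to know where the top is. Computed along the same coordinate, the transition state comes at 67% of the stretch of the path in which the bonds change. By the measure of bond change, judged by how far the bond changes have come, the transition state is late.

Now we step just past that place and look again at the same two distances and their bond orders. The optimised path shows that at 74% of the stretch of the path in which the bonds change the electronic energy at B3LYP-D3(BJ)/def2-SVP in the gas phase is 51.7 kcal/mol above the minimum at the reactant end of the path, with C9-C3 at 1.93 Å (bond order 0.38), C6-N4 at 2.54 Å (0.03).

That leaves the question of sequence, which we asked at the start. As for the two cuts, along the path C9-C3 lags behind C6-N4.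

Does the path hold any resting place in between? On this, the path has a single stage.

Finally the height. The climb from the ring to the top comes out as a 52.6 kcal/mol barrier in electronic energy above the minimum at the reactant end of the path at B3LYP-D3(BJ)/def2-SVP in the gas phase. On the same geometries, the second method has a 55.7 kcal/mol barrier in electronic energy above the minimum at the reactant end of the path at ωB97M-V/def2-TZVP//B3LYP-D3(BJ)/def2-SVP in the gas phase.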